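On the board we write `C[CH:9]=O.O/[N:5]=[N:10]\O>>C[C:9](=O)[N:5](O)[NH:10]O`, the first reaction, and next to it `[C-:2]#[O+:4].[H]/N=[CH:11]/[NH:7]O>>[H]/N=[CH:11]/[C:2](=[O:4])[NH:7]O`, the second reaction. When acetaldehyde adds across the double bond of a nitrogen pair with a hydroxy group on each nitrogen, and when carbon monoxide inserts into the carbon-nitrogen single bond of a hydroxyamino imine, how do the two barriers stand against each other, in electronic energy and in free energy?

We start with the first reaction and take the left side atom by atom. The aldehyde is a methyl group on a carbonyl carbon, and that carbon, C9, also carries the hydrogen H9. Its partner is a chain of four heavy atoms: oxygen, nitrogen, nitrogen, oxygen. N5 and N10 are joined by a double bond, and each of them bears one hydroxy group. This side of the arrow has no formal charges and no ring.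

Now we follow the atoms across the arrow. C9-H9 breaks. H9-N10 forms, and C9-N5 forms. N10-N5 drops to a single bond. That gives us two bonds that form and one that breaks, plus one bond that changes its order. At the transition state the reacting atoms form a ring of four atoms: C9, H9, N10 and N5.

On the right stands the product. C9 is still a carbonyl carbon with its methyl group, and N5 has taken the place of H9 on it. N5 carries C9, its hydroxy group and N10. N10 carries its hydroxy group, N5 and the former H9. What is new at the end is a carbonyl group on a chain of two singly bonded nitrogens, each with a hydroxy group, and a hydrogen on nitrogen that started out on carbon.

Now the second reaction. Carbon monoxide is drawn with a triple bond between C2 and O4, a formal minus charge on C2 and a formal plus charge on O4. Its partner is an open chain. An imine nitrogen bearing a hydrogen is doubly bonded to C11. C11 carries one hydrogen and a single bond to N7, and N7 carries a hydrogen and a hydroxy group.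

Across the arrow, N7-C11 breaks. C2-C11 forms, and N7-C2 forms. C2-O4 drops to a double bond. Again we count two bonds that form and one that breaks, plus one bond that changes its order. At the transition state three of the four named atoms form a ring, and a bond that changes lies outside it.

On the right the formal charges are gone. C2 is a carbonyl carbon with O4 as its oxygen, and it now stands between C11 and N7. C11 is still the imine carbon with its hydrogen, and N7 still carries its hydrogen and its hydroxy group. What is new is a carbonyl group built into the chain, between the imine carbon and the nitrogen with the hydroxy group.

Now we stand back and read the two drawings against each other. Both products have a carbonyl carbon bonded to a nitrogen that bears a hydroxy group. In each drawing every atom on the left reappears on the right. The first reaction starts from a carbonyl group already in place and joins a nitrogen to its carbon. The second reaction makes its carbonyl carbon out of the triple-bonded carbon of carbon monoxide. The first reaction takes apart a bond between carbon and hydrogen, the second reaction a bond between carbon and nitrogen. The first reaction opens a nitrogen-nitrogen double bond, and the second reaction leaves its carbon-nitrogen double bond as drawn. Formal charges stand on the left of the second reaction alone. Every hydrogen of the second reaction stays on the atom that carried it at the start.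

One or more of the bonds that form or break in the first reaction end at a hydrogen atom, in the second reaction none does; both start from two molecules and end as one; the two are paired because their electronic barriers lie within 5.0 kcal/mol, their heavy atoms within three, they share no molecule and are not of one class.

All barriers here stand at ωB97M-V/def2-TZVP on geometries from B3LYP-D3(BJ)/def2-SVP in the gas phase; each barrier is counted from the separated molecules. Zero-point and thermal terms come from a frequency calculation at B3LYP-D3(BJ)/def2-SVP, at 298.15 K.

The barrier of the first reaction, kind by kind, in kcal/mol: 73.6 (electronic energy), 72.7 (with zero-point energy), 71.6 (enthalpy), 84.8 (free energy, harmonic, 1 atm), 83.1 (free energy, low modes after Grimme, 1 M).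

The second reaction's barrier in kcal/mol: electronic energy 73.0; with zero-point energy 73.2; enthalpy 72.1; free energy (harmonic, 1 atm) 83.3; free energy (low modes after Grimme, 1 M) 81.4.

Moving the standard state from 1 atm to 1 M lowers both free-energy barriers by 1.9 kcal/mol at 298.15 K (RT ln 24.46): in each reaction two molecules become one saddle point. The low modes' treatment after Grimme moves the first reaction's barrier by +0.2 and the second's by 0.0 kcal/mol in the last step, apart from the standard state.

In electronic energy the two barriers lie within 1.0 kcal/mol of each other; in free energy (low modes after Grimme, 1 M) the first reaction's is the higher by 1.7 kcal/mol. Zero-point energy changes the first reaction's barrier less the second's by -1.1, the step to enthalpy by 0.0, the step to free energy by +2.0 and the last step by +0.2 kcal/mol: +1.1 kcal/mol in all, from +0.6 kcal/mol in electronic energy to +1.7 kcal/mol in free energy (low modes after Grimme, 1 M); a plus raises the first reaction's barrier against the second's. Of the four steps the step to free energy moves the gap most; that step leads in 42 of every 100 pairs of this kind (a hydrogen at the changing bonds in one reaction alone; both from two molecules to one) chosen as this one is, computed alike, in which one step leads at all; the step to free energy and zero-point energy pull against each other. Going from enthalpy to free energy (harmonic, 1 atm) moves the first reaction's barrier by +13.2 and the second reaction's by +11.2 kcal/mol: the first reaction's step is the higher by 2.0 kcal/mol. The first reaction's step from enthalpy to free energy (harmonic, 1 atm), +13.2 kcal/mol, by its parts: +10.6 from translation, +4.9 from rotation, -2.3 kcal/mol from vibrations. The second reaction: translation +10.4, rotation +2.5, vibrations -1.7 kcal/mol: together the step of +11.2 kcal/mol from enthalpy to free energy (harmonic, 1 atm). From the motion of whole molecules (translation and rotation) come 2.6 kcal/mol between the two steps, and 0.6 kcal/mol of that is taken back by the vibrations; in 82 of 100 pairs of this kind in which this step leads the larger of the two differences comes from the motion of whole molecules. As in 67 of 100 pairs of this kind, the reaction with a hydrogen among the atoms whose bonds form or break has the lower zero-point step; this share is counted over all pairs of the kind, and asks only which zero-point step is the lower.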